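`N#Cc1cccc([C@H:4]2[CH2:3][CH:6]=[N:7]2)c1`

Bonds to deal with, by label: C3-C4 breaks, C3-C6 rises to a double bond, N7-C4 rises to a double bond, and C6-N7 drops to a single bond. All four are bonds of one ring. The whole change, labels included, is `N#Cc1cccc([C@H:4]2[CH2:3][CH:6]=[N:7]2)c1>>N#Cc1cccc(/[CH:4]=[N:7]\[CH:6]=[CH2:3])c1`.

The reactant is `N#Cc1cccc([C@H]2CC=N2)c1`, a four-membered ring of three carbons and one nitrogen. With its labels it is `N#Cc1cccc([C@H:4]2[CH2:3][CH:6]=[N:7]2)c1`. Walking round the ring gives N7, C6, C3, C4 and back to N7. C6 bears one hydrogen. C3 is a methylene group between C6 and C4. C4 is the saturated carbon on nitrogen: it bears one hydrogen and a benzene ring, and it is drawn with a defined configuration. N7 bears neither hydrogen nor substituent. That benzene ring is the one substituent on the four-membered ring, and it carries a cyano group meta to C4.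

The product is `C=C/N=C\c1cccc(C#N)c1`, an isomer of the reactant and an open chain, labelled `N#Cc1cccc(/[CH:4]=[N:7]\[CH:6]=[CH2:3])c1`. Along the chain the atoms run C3, C6, N7, C4. C3 is now the methylene end of the chain, and C6 bears one hydrogen and links that end to N7. C4 has three neighbours in the product, its hydrogen, its benzene ring and N7, so the stereocentre of the reactant is gone. The benzene ring stays on C4, and the cyano group stays meta to C4, with both of them outside the list of changing bonds. As drawn, the product is the (Z) form: the benzene ring on C4 and the C6 end on N7 stand on the same side of the new carbon-nitrogen double bond.

44 reactions that we have computed ourselves make up a card of this reaction's class: each, as drawn, a four-electron ring opening of a 1-azetine, each with a path that joins its two ends; all of them are computed here along the path that forms the new carbon-nitrogen double bond in the (Z) form, and start from a 1-azetine with a group at position 4, the saturated carbon on nitrogen. Energies are electronic energies at ωB97M-V/def2-TZVP//B3LYP-D3(BJ)/def2-SVP in the gas phase; a barrier counts from the minimum at the reactant end of the path. From 35.7 kcal/mol to 42.9 kcal/mol run the middle eight tenths of the card's barriers; the median of all is 39.2 kcal/mol. With each member left out in turn, the median of the others misses its barrier by 1.9 kcal/mol on the mean and comes within two kcal/mol for 68% of them. Made without this reaction, the estimate is 39.2 kcal/mol. Its calculated barrier is 39.5 kcal/mol. Among the card's barriers this one lies inside the span that holds eight of ten. The estimate is 0.3 kcal/mol too low; this miss is smaller than the card's mean error, 1.9 kcal/mol. At the saddle point, C3-C4 measures 2.13 Å to 2.17 Å in eight of ten of the card's reactions, 2.16 Å by the card's estimate and 2.16 Å in the calculation. As judged by how far its bonds have changed, the saddle point is central.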